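Let us read the groups around the reacting atoms in the drawing, `C[S@@:7]([CH2:9][C:4](N1CCCC1)=[CH2:3])=[O:6]>>C[S:7][O:6][CH2:3][C:4](N1CCCC1)=[CH2:9]`. S7 carries a methyl group and O6, and it is bonded to the methylene carbon C9. C9 is joined to C4, which bears the nitrogen of a pyrrolidine ring, and C4 is double-bonded to the methylene end C3. One bond forms, C3-O6, and one breaks, C9-S7. Along with them, C4-C9 rises to a double bond, while C3-C4 and S7-O6 each drop to a single bond. The step drawn here, read from left to right, is a [2,3]-sigmatropic rearrangement of an allylic sulfoxide or selenoxide (the Mislow-Evans type).

From these structures the forecaster expected the nitrogen lone pair to feed the C3-C4 double bond and to make C3 a nucleophilic carbon that reaches for O6, which it mistook for an electrophilic atom, though a sulfoxide oxygen is electron-rich and nucleophilic. The forecaster reasoned that the weak carbon-sulfur bond would be cheap to cleave relative to forming the carbon-oxygen bond, so it expected C9-S7 to be further along than C3-O6 at the transition state. The forecaster pictured a transition state with C9-S7 stretched beyond a normal single bond and with C3-O6 still long. From that mistaken view of O6, the forecaster reasoned that the amino group should lower the barrier by raising the nucleophilicity of C3 and by stabilizing a polarized transition state.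

We turn to the saddle point, where the reacting atoms form a ring of five atoms: O6, S7, C9, C4 and C3. The optimised structure has lengths of 2.11 Å for C3-O6 and 2.55 Å for C9-S7 at the transition state. For scale, the breaking bond starts with C9-S7 at 1.89 Å at the reactant end of the path, and the forming bond finishes with C3-O6 at 1.43 Å at the product end of the path. The blind forecast of 2.10 Å for C3-O6 at the transition state came out 0.01 Å too short, which counts as a hit. The forecast of 2.40 Å for C9-S7 came out 0.15 Å too short, which counts as a hit.

Bond orders are Wiberg bond orders in the IAO basis and charges are IAO charges, at B3LYP-D3(BJ)/def2-SVP. C9-S7 has made 63% of its change in bond order at the transition state, and C3-O6 has made 35% of its change in bond order. The blind forecast that C9-S7 would be further along than C3-O6 at the transition state holds: C9-S7 is further along than C3-O6 at the transition state. Along the path C9-S7 changes before C3-O6. What of the three remaining bonds of the ring? We find a C4-C9 bond order of 1.40 at the transition state, a C3-C4 bond order of 1.38 and an S7-O6 bond order of 1.17. What happens at the sulfur? We compare a charge of 1.03 e on S7 at the reactant end of the path with a charge of 0.65 e on S7 at the transition state. On the oxygen we compare a charge of -0.86 e on O6 at the reactant end of the path with a charge of -0.69 e on O6 at the transition state. Where between the two ends does this structure lie? The two forming and breaking bonds have made 49% of their change in bond order on average. This is a central transition state, and the path has a single stage.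

Now we ask how high the climb is. The level is ωB97M-V/def2-TZVP//B3LYP-D3(BJ)/def2-SVP in the gas phase, the energies are given in enthalpy and a barrier is counted from the reactant at its lowest located minimum, unless something else is named. The calculation gives a barrier that comes to 29.7 kcal/mol in enthalpy above the reactant at its lowest located minimum at ωB97M-V/def2-TZVP//B3LYP-D3(BJ)/def2-SVP in the gas phase. The blind forecast of 19.0 kcal/mol for the barrier in enthalpy above the reactant at its lowest located minimum at ωB97M-V/def2-TZVP//B3LYP-D3(BJ)/def2-SVP in the gas phase came out 10.7 kcal/mol too low. The step ends at a reaction energy of 0.6 kcal/mol in enthalpy between the reactant and the product, each at its lowest located minimum at ωB97M-V/def2-TZVP//B3LYP-D3(BJ)/def2-SVP in the gas phase.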